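The azide `C=CC[N:8]=[N+:1]=[N-:6]` carries an allyl group on N8; N1 is the middle nitrogen, with the formal plus charge, and N6 is the terminal nitrogen, with the formal minus charge. The alkene `COC(=O)O[CH:3]=[C:7](C)C` has two methyl groups on C7, while C3 bears one hydrogen and the oxygen of a methyl carbonate group. The step as drawn is `C=CC[N:8]=[N+:1]=[N-:6].COC(=O)O[CH:3]=[C:7](C)C>>C=CC[N:8]1[N:1]=[N:6][C@@H:3](OC(=O)OC)[C:7]1(C)C`.

As drawn, from left to right, this step is a 1,3-dipolar cycloaddition of an azide to an alkene.

Reading the product against the starting materials, N8 bonds to C7, the carbon with the two methyl groups, and N6 bonds to C3, the carbon with the carbonate oxygen. Two new bonds form, N8-C7 and N6-C3. C7-C3 drops to a single bond, and so does N8-N1. The product has a five-membered ring made of N8, N1, N6, C3 and C7. The double bond of the allyl group is drawn unchanged on both sides.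

The saddle point and the minima on both sides were optimised at B3LYP-D3(BJ)/def2-SVP, and at the saddle point the reacting atoms form a ring of five atoms. Every other level here is a single point on those geometries. How high is the barrier to this ring closure? How much does that number differ from level to level, and which levels leave it where it stands?

The setting, unless another is named: electronic energy, B3LYP-D3(BJ)/def2-SVP, the gas phase, with a barrier measured from the separated molecules.

For a change of basis set alone, going from B3LYP-D3(BJ)/def2-SVP to B3LYP-D3(BJ)/6-31G(d)//B3LYP-D3(BJ)/def2-SVP, in electronic energy in the gas phase, moves the barrier, counted from the separated molecules, by 0.3 kcal/mol: the two values count as about the same. With functional and basis set both changed, going from B3LYP-D3(BJ)/def2-SVP to M06-2X/6-311+G(d,p)//B3LYP-D3(BJ)/def2-SVP, in electronic energy in the gas phase, raises the barrier, counted from the separated molecules, by 5.8 kcal/mol. With the basis set of the geometry kept and the functional changed, going from B3LYP-D3(BJ)/def2-SVP to PBE0-D3(BJ)/def2-SVP//B3LYP-D3(BJ)/def2-SVP, in electronic energy in the gas phase, moves the barrier, counted from the separated molecules, by 0.3 kcal/mol: the two values count as about the same. Changing the basis set on top of that, going from B3LYP-D3(BJ)/def2-SVP to PBE0-D3(BJ)/def2-TZVP//B3LYP-D3(BJ)/def2-SVP, in electronic energy in the gas phase, raises the barrier, counted from the separated molecules, by 5.1 kcal/mol. Back on the basis set of the geometry, with yet another functional, going from B3LYP-D3(BJ)/def2-SVP to ωB97X-D/def2-SVP//B3LYP-D3(BJ)/def2-SVP, in electronic energy in the gas phase, raises the barrier, counted from the separated molecules, by 4.2 kcal/mol.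

That leaves the barriers themselves. In the calculation, level after level on the same structures (the saddle point and the minima on both sides, from B3LYP-D3(BJ)/def2-SVP), the barrier in electronic energy above the separated molecules in the gas phase reads 14.6 kcal/mol at B3LYP-D3(BJ)/def2-SVP, 14.3 kcal/mol at B3LYP-D3(BJ)/6-31G(d), 20.4 kcal/mol at M06-2X/6-311+G(d,p), 14.9 kcal/mol at PBE0-D3(BJ)/def2-SVP, 19.7 kcal/mol at PBE0-D3(BJ)/def2-TZVP and 18.8 kcal/mol at ωB97X-D/def2-SVP.

What about the two ends of the path? For the step as a whole, the calculation has a reaction energy that comes to -28.3 kcal/mol in electronic energy between the separate, relaxed molecules of the two sides at B3LYP-D3(BJ)/def2-SVP in the gas phase, and a reaction energy that comes to -29.5 kcal/mol in electronic energy between the separate, relaxed molecules of the two sides at B3LYP-D3(BJ)/6-31G(d)//B3LYP-D3(BJ)/def2-SVP in the gas phase. Next come a reaction energy that comes to -32.2 kcal/mol in electronic energy between the separate, relaxed molecules of the two sides at M06-2X/6-311+G(d,p)//B3LYP-D3(BJ)/def2-SVP in the gas phase, and a reaction energy that comes to -35.4 kcal/mol in electronic energy between the separate, relaxed molecules of the two sides at PBE0-D3(BJ)/def2-SVP//B3LYP-D3(BJ)/def2-SVP in the gas phase. The remaining two levels bring a reaction energy that comes to -29.8 kcal/mol in electronic energy between the separate, relaxed molecules of the two sides at PBE0-D3(BJ)/def2-TZVP//B3LYP-D3(BJ)/def2-SVP in the gas phase, and a reaction energy that comes to -35.6 kcal/mol in electronic energy between the separate, relaxed molecules of the two sides at ωB97X-D/def2-SVP//B3LYP-D3(BJ)/def2-SVP in the gas phase.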